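The trimethylsilyl member is drawn as `C[Si](C)(C)[C-:2]([CH:9]=[CH2:8])[N+:7](C)=[CH2:4]>>C[Si](C)(C)[C:2]1=[CH:9][CH2:8][CH2:4][N:7]1C`, and the 4-pyridyl member as `C[N+:7]([C-:2](c1ccncc1)[CH:9]=[CH2:8])=[CH2:4]>>C[N:7]1[C:2](c2ccncc2)=[CH:9][CH2:8][CH2:4]1`. The two reactions shown share their class: either one, taken from left to right as drawn, is a 1,5-electrocyclisation of a C-vinyl azomethine ylide.

Both reactions share one reacting chain: C4, N7, C2, C9, C8. On each left-hand side this chain is open. C4 is a methylene end doubly bonded to N7, which carries a methyl group and a formal positive charge. C2 carries a formal negative charge and is bonded to N7 and C9, and C9 is doubly bonded to the methylene end C8. Each right-hand side is a neutral five-membered ring containing one nitrogen atom. The ring runs from N7 through C2, C9, C8 and C4 back to N7. The new bond is C4-C8, which closes the ring. C2-C9 rises to a double bond. N7-C4 drops to a single bond, and C9-C8 drops to a single bond. The group that changes stands on C2 on both sides of each reaction, so it sits on an atom whose bond changes. In the trimethylsilyl member, the silicon atom is bonded directly to C2. In the 4-pyridyl member, C2 is bonded to the ring carbon opposite the pyridine nitrogen. Each end of the new bond, C4 and C8, stands two bonds from C2.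

Two reaction energies within 1.0 kcal/mol of each other are too close to call; otherwise the more negative one is named as the lower; the reaction energies compared are electronic ones, for the gas phase; a reaction energy is, for both members, the difference between the reactant and the product, each at its lowest located minimum, left-hand side subtracted from right-hand side; the four numbers rest on the structures optimised at B3LYP-D3(BJ)/def2-SVP. Taken at B3LYP/def2-SVP, the reaction energy is -41.7 kcal/mol in the trimethylsilyl member's case and -38.4 kcal/mol in the 4-pyridyl member's: a difference of 3.3 kcal/mol, and the trimethylsilyl member lies lower. At B3LYP-D3(BJ)/def2-SVP, -41.0 kcal/mol is computed as the reaction energy of the trimethylsilyl member, -37.7 kcal/mol as that of the 4-pyridyl member; the two differ by 3.3 kcal/mol, with the trimethylsilyl member the lower. The 4-pyridyl member's reaction energy less the trimethylsilyl member's equals the energy of an exchange on paper, in which the 4-pyridyl member's reaction runs forwards and the trimethylsilyl member's backwards. On going from B3LYP/def2-SVP to B3LYP-D3(BJ)/def2-SVP the reaction energy of the trimethylsilyl member shifts by +0.7 kcal/mol, the one of the 4-pyridyl member by +0.7 kcal/mol: the difference stays at +3.3 kcal/mol, the same to the tenth. Within the class (154 counted pairs from 112 reactions), the median sizes are 0.6 kcal/mol for the shift of a reaction energy and 0.2 kcal/mol for the change of a difference; in eight pairs out of ten the change stays at 0.8 kcal/mol or less; for the 129 pairs that can be ranked at B3LYP/def2-SVP, the ranking at B3LYP-D3(BJ)/def2-SVP is the same in 126, reversed in none and too close to call in 3; this pair is one of the pairs counted for the class. For a pair of the class that was not counted, the difference at B3LYP/def2-SVP serves as the estimate at B3LYP-D3(BJ)/def2-SVP, to within 0.8 kcal/mol eight times out of ten; of the 129 ranked pairs the ranking survives in 126; a difference changes by 0.2 kcal/mol in the median, a reaction energy on its own shifts by 0.6 kcal/mol: at least twice as much; the 0.8 kcal/mol reflects how the differences scatter, not how accurate either level is. The rule holds exactly here: the difference is the same to the tenth at both settings; the ranking is the same both times: the trimethylsilyl member lies lower at B3LYP/def2-SVP and at B3LYP-D3(BJ)/def2-SVP.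

How often such an estimate holds was counted on some computed cases of the class; for further cases it may hold less often.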